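What is the barrier of the step `C[C:1](C)=[S+:9][O-:4].COC(=O)[C:6](OC(C)=O)=[CH2:2]>>COC(=O)[C@:6]1(OC(C)=O)[C:1](C)(C)[S:9][O:4][CH2:2]1`, and how far along is its transition state?

A forecaster working blind could see the structures, the bonds that change, the level and the medium, and could read none of the calculation's numbers. As drawn, from left to right, this step is a 1,3-dipolar cycloaddition of a sulfine (a thiocarbonyl oxide) to an alkene. Partner A is `C[C:1](C)=[S+:9][O-:4]`, which bears C1, O4 and S9, and partner B is `[CH2:2]=[C:6](OC(C)=O)C(=O)OC`, which bears C2 and C6. C1 carries two methyl groups and is double-bonded to S9, which carries O4. C6 carries the ester group and the acetoxy group, and C2 is the methylene end of the double bond to C6. Two bonds form, C1-C6 and O4-C2. C1-S9 drops to a single bond, and C6-C2 drops to a single bond. The product ring holds five atoms: C1, S9, O4, C2 and C6.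

The forecaster reasoned that C1-C6 would form between two fully substituted carbons and would stay long at the transition state. It reasoned that O4 would reach toward the unsubstituted C2, and that O4-C2 would be the shorter of the two distances. The forecaster judged the barrier from an electron-poor alkene and a fairly reactive dipole on one side and a bond between two quaternary carbons on the other. The forecaster concluded that bond formation would be partly complete at the transition state, and that this point would be central.

The answer begins with the geometry of the saddle point. The carbon end of the dipole shows a C1-C6 distance of 2.51 Å at the transition state, and the ring has a C1-C6 distance of 1.58 Å at the product end of the path. The blind forecast of 2.35 Å for C1-C6 at the transition state is 0.16 Å shorter than the calculated value. At the oxygen end, the optimised structure has an O4-C2 distance of 1.86 Å, and the ring has an O4-C2 distance of 1.42 Å at the product end of the path. The blind forecast of 2.05 Å for O4-C2 at the transition state is 0.19 Å longer than the calculated value.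

How high is the saddle point? What follows is electronic energy at ωB97M-V/def2-TZVP on geometries from B3LYP-D3(BJ)/def2-SVP in the gas phase wherever nothing else is named, with each barrier counted from the complex of the two partners. Across the two partners, the gap from the HOMO of partner B to the LUMO of partner A at B3LYP-D3(BJ)/def2-SVP, 5.7 eV, is larger than the gap from the HOMO of partner A to the LUMO of partner B at B3LYP-D3(BJ)/def2-SVP, 5.0 eV. The ring closure comes with a -23.2 kcal/mol reaction energy in electronic energy between the minima at the two ends of the path at ωB97M-V/def2-TZVP//B3LYP-D3(BJ)/def2-SVP in the gas phase. For the barrier itself, on the geometries optimised at B3LYP-D3(BJ)/def2-SVP, the saddle point's and those of the minima on both sides, the barrier in electronic energy above the complex of the two partners in the gas phase comes to 17.7 kcal/mol at B3LYP-D3(BJ)/def2-SVP, 17.6 kcal/mol at B3LYP-D3(BJ)/6-31G(d), 16.3 kcal/mol at PBE0-D3(BJ)/def2-SVP, 28.4 kcal/mol at ωB97X-D/def2-TZVP and 25.9 kcal/mol at ωB97M-V/def2-TZVP. The blind forecast of 18.0 kcal/mol for the barrier in electronic energy above the complex of the two partners at ωB97M-V/def2-TZVP//B3LYP-D3(BJ)/def2-SVP in the gas phase lies 7.9 kcal/mol under the calculated value.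

How far along is the saddle point on the path to the ring? Charges are IAO charges and bond orders are Wiberg bond orders in the IAO basis, at B3LYP-D3(BJ)/def2-SVP. The two new contacts show C1-C6 with a bond order of 0.25 at the transition state and O4-C2 with a bond order of 0.51. The bonds already present have C1-S9 with a bond order of 1.33, C6-C2 with a bond order of 1.35 and S9-O4 with a bond order of 1.06. The oxygen terminus of the dipole carries -0.80 e on O4 at the reactant end of the path and -0.63 e on O4 at the transition state. Its carbon terminus carries -0.18 e on C1 at the reactant end of the path and -0.08 e on C1 at the transition state. The substituted alkene carbon has 0.13 e on C6 at the reactant end of the path and 0.05 e on C6 at the transition state. The methylene end has -0.24 e on C2 at the reactant end of the path and -0.14 e on C2 at the transition state. Taking each new bond in turn, C1-C6 stands at 27% of its change in bond order, and O4-C2 stands at 52% of its change in bond order. The two forming bonds have made 39% of their change in bond order on average. The blind forecast that the transition state would be central does not hold: this is an early transition state.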